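What could the forecaster see, and what not? It saw the drawn structures and the bonds that change, and it saw no energy, no length and no bond order. The reaction as drawn is `CO[c:3]1o[cH:7][cH:2][cH:8]1.CCOC[CH:1]=[O:5]>>CCOC[C@H:1]1[C@:3]2(OC)O[C@@H:7]([CH:2]=[CH:8]2)[O:5]1`. The step drawn here, read from left to right, is a hetero-Diels-Alder reaction of a diene with a heterodienophile. Partner A is `CO[c:3]1[cH:8][cH:2][cH:7]o1`, which bears C2, C3, C7 and C8, and partner B is `CCOC[CH:1]=[O:5]`, which bears C1 and O5.

What can anyone read off these drawings? C3 carries the methoxy group and stands beside the ring oxygen, and C7 stands beside that same oxygen on the other side. C1 and O5 are the two atoms of the carbonyl group. The new bonds are C3-C1 and C7-O5, so two bonds form. In the product C8-C2 rises to a double bond, while C1-O5, C3-C8 and C2-C7 each drop to a single bond. The ring oxygen ends up as a bridge between C3 and C7.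

Three things remain unknown from the drawing alone: how high the barrier stands, how long the two new bonds are at the saddle point, and what that saddle point looks like. On the barrier, the forecaster reasoned that partner A would have to give up the stabilisation of its ring. It reasoned too that the carbonyl group of partner B would lack activation by a strong acceptor. The methoxy group should help the step. The forecaster guessed a height for the barrier from these counts.

On the lengths, the forecaster reasoned that C1 would be the electrophilic end of the carbonyl group. Electron density should flow from partner A toward that group. The ring oxygen beside C7 should stabilise positive charge there, and the methoxy group on C3 should donate toward the forming bond. The forecaster concluded that C3-C1 should lead and that C7-O5 should close behind it. The forecaster guessed a length for each. On the look of the saddle point, the forecaster judged that the overall distortion of partner A would stay small. The forecaster concluded that the transition state would be central.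

Now each of these has to be checked, and the height of the climb comes before anything else. Energies are given in electronic energy at B3LYP-D3(BJ)/def2-TZVP//B3LYP-D3(BJ)/def2-SVP in the gas phase and a barrier is counted from the separated molecules, unless something else is named. The calculation gives a 25.9 kcal/mol barrier above the separated molecules, in electronic energy at B3LYP-D3(BJ)/def2-TZVP//B3LYP-D3(BJ)/def2-SVP in the gas phase. The blind forecast of 26.0 kcal/mol for the barrier in electronic energy above the separated molecules at B3LYP-D3(BJ)/def2-TZVP//B3LYP-D3(BJ)/def2-SVP in the gas phase proved 0.1 kcal/mol too high, which counts as a hit. How do the two ends of the step compare in energy? Next comes a reaction energy of 6.9 kcal/mol between the separate, relaxed molecules of the two sides, in electronic energy at B3LYP-D3(BJ)/def2-TZVP//B3LYP-D3(BJ)/def2-SVP in the gas phase. Which pair of frontier orbitals lies closer? The gap from the HOMO of partner B to the LUMO of partner A at B3LYP-D3(BJ)/def2-SVP, 7.5 eV, is larger than the gap from the HOMO of partner A to the LUMO of partner B at B3LYP-D3(BJ)/def2-SVP, 4.5 eV.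

What of the geometry? The transition state is endo, and its reacting atoms form a ring of six atoms. Take the carbon-carbon bond on its own: the path ends with C3-C1 measuring 1.58 Å at the product end of the path, and the optimised saddle point has C3-C1 measuring 1.89 Å at the transition state. The forecast of 2.05 Å for C3-C1 proved 0.16 Å too long. The carbon-oxygen bond needs the same check. The product carries C7-O5 measuring 1.45 Å at the product end of the path, and the transition state has C7-O5 measuring 2.04 Å at the transition state. The forecast of 2.50 Å for C7-O5 proved 0.46 Å too long.

A distance alone leaves open how much bonding is present, so bond orders have to be asked for. The bond orders are of Wiberg's kind, in the IAO basis and the charges are IAO charges, at B3LYP-D3(BJ)/def2-SVP. The computed structure has a bond order of 0.54 for C3-C1 at the transition state and a bond order of 0.35 for C7-O5. Within the ring of partner A stand a bond order of 1.60 for C8-C2, a bond order of 1.16 for C3-C8 and a bond order of 1.26 for C2-C7. Partner B contributes a bond order of 1.35 for C1-O5.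

How far has each new bond come? C3-C1 stands at 60% of its change in bond order, and C7-O5 stands at 39% of its change in bond order. What about the pair? The two forming bonds have made 50% of their change in bond order on average, and the two bonds show a synchronicity of 0.79 at the transition state. The path has a single stage. The blind forecast that the transition state would be central holds: the saddle point is central. B3LYP-D3(BJ)/def2-TZVP puts this step's reaction energy too high: on the same geometries ωB97M-V/def2-TZVP gives -2.0 kcal/mol. In electronic energy the step is therefore downhill, not uphill.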